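`CC(=CCC[C@@]1(O[C@H]1[CH:11]=[O:7])C)C.[CH:6]1=[C:4](CCOC1)[N:5]1[C@@H](CCC1)[C:2]([OH:1])=O`

What barrier and what transition-state lengths for C11-C6 and O7-H1 belong to the step `CC(=CCC[C@@]1(O[C@H]1[CH:11]=[O:7])C)C.[CH:6]1=[C:4](CCOC1)[N:5]1[C@@H](CCC1)[C:2]([OH:1])=O>>CC(C)=CCC[C@@]1(C)[C@@H](O1)[C@@H:11]([OH:7])[C@@H:6]1/[C:4](CCOC1)=[N+:5]1/CCC[C@H]1[C:2]([O-:1])=O`?

The forecaster's first thought was that C6 of the enamine should attack the aldehyde carbon C11, and that the acid should hand H1 from O1 to O7. The forecaster reasoned that the nitrogen lone pair would push electron density through C4 into C6. The epoxide beside C11 should make the aldehyde somewhat more electrophilic and lower the barrier. The ring oxygen of the pyran ring should slightly reduce the nucleophilicity of the enamine. The substituted carbon C6 and the epoxide carbon next to C11 should add some cost. The forecaster reasoned that charge separation would be unfavourable in the gas phase, so that the proton should move along with the forming carbon-carbon bond. The forecaster assumed that the acid would first bind O7, and that attraction between the partners would pay back part of the intrinsic barrier. For the forming C11-C6 bond it expected a moderately advanced addition to an activated carbonyl. The forecaster reasoned that the developing alkoxide would be strongly basic, so the proton should be well advanced towards O7 but should remain shared with the carboxylate.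

The drawing shows an addition of a proline enamine to an aldehyde.

As drawn, C11-C6 and O7-H1 form and H1-O1 breaks; in the product N5 carries the positive charge and O1 the negative one. The substrate bears its aldehyde on an epoxide carbon, and the pyranone proline enamine bears its carboxylic acid on the proline ring.

The source of geometries and energies is a neural network potential named OrbMol v2. Values are gas-phase electronic energy, measured from the isolated molecules.

The step comes with a reaction energy of -10.9 kcal/mol between the isolated, relaxed molecules of the two sides. To react, the two molecules have to clear a 4.9 kcal/mol barrier; the blind forecast of 4.0 kcal/mol for the barrier turned out 0.9 kcal/mol too low. The barrier rests on a single starting conformer.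

How far have the bonds changed at the transition state? GFN2-xTB gave the Wiberg bond orders. The enamine unit shows a C4-C6 bond order of 1.34 in the transition structure and an N5-C4 bond order of 1.36. The aldehyde and carboxyl groups show a C11-O7 bond order of 1.44 and an O1-C2 bond order of 1.25. The three bonds that form or break come to a C11-C6 bond order of 0.42, an O7-H1 bond order of 0.17 and an H1-O1 bond order of 0.67.

Now the geometry. The acid's bond to its proton shows an H1-O1 separation of 0.98 Å in the path's first minimum and H1-O1 measuring 1.03 Å at the transition state. Between the two carbons the computation returns C11-C6 at 2.00 Å at the saddle; the forecast of 2.00 Å for C11-C6 came out right to the printed digit. At the aldehyde oxygen the computed structure has an O7-H1 separation of 1.45 Å in the transition state; the forecast of 1.20 Å for O7-H1 lay 0.25 Å too short. The potential imitates ωB97M-V in def2-TZVPD. To match DFT on similar steps, the energy of the saddle point was lowered by three tenths of a kcal/mol. Zero-point energy is left out of the electronic energies, while a hydrogen moves in this step.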